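Bonds to track in `COC[C:2]1=[CH:3][C:7](=O)[C@@H:5]1Cl>>COC/[C:2]([CH:3]=[C:7]=O)=[CH:5]/Cl`: C7-C5 has to break, C7-C3 and C2-C5 each rise to a double bond, and C3-C2 drops to a single bond. That is the whole bond list. One bond breaks, and no new connection forms between atoms that were apart in the reactant. The other three bonds stay as links and change only their drawn order.

Reading the reactant: it is a cyclobutenone, a four-membered ring of carbons with one ring double bond and one ketone. Walking round the ring, C2 is doubly bonded to C3, C3 is joined to the carbonyl carbon C7, C7 is joined to C5, and C5 closes back onto C2. C2 bears the methoxymethyl group, C3 bears one hydrogen, and C5 bears hydrogen and chlorine and is the one stereocentre. The bond that breaks, C7-C5, is the single bond between the carbonyl carbon and the chlorine-bearing carbon.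

Now the product. Cutting that link opens the ring, so the carbons become an open chain running C7, C3, C2, C5. C7 carries two double bonds, one to C3 and one to its oxygen, so that end of the chain is a ketene. C3 keeps its hydrogen and hangs on C2 through a single bond. C2 keeps the methoxymethyl group and is doubly bonded to C5. C5 is an alkene carbon with hydrogen and chlorine, and in the drawn product its chlorine stands cis to C3 and trans to the methoxymethyl group. Arrow-wise, two electron pairs move round the ring: the pair of C7-C5 ends up between C2 and C5, and the pair of the ring double bond ends up between C3 and C7. The question left is how high the barrier to this one step is.

Energies are electronic, at B3LYP-D3(BJ)/def2-SVP; the barrier is counted from the minimum at the reactant end of the path; each number in a solvent rests on single points at the gas-phase geometries and is set against the gas phase; 0.5 kcal/mol or less counts as about the same. The calculation gives this ring opening a barrier of 31.5 kcal/mol in the gas phase. For acetonitrile, the conductor-like model raises the barrier by 1.9 kcal/mol; SMD raises it by 2.4 kcal/mol. For toluene, the conductor-like model raises the barrier by 1.0 kcal/mol; SMD raises it by 1.6 kcal/mol. In the conductor-like model the barrier comes out 0.9 kcal/mol higher in acetonitrile than in toluene. Charges are IAO charges. The labelled atoms are C2, C3, C5 and C7, the ring carbons of the reactant as drawn: C7-C5 breaks, C7-C3 rises to a double bond, C2-C5 rises to a double bond, and C3-C2 drops to a single bond. At the transition state the labelled atoms bear 0.25 e more charge, signs aside, than at the reactant end of the path. Of every 100 steps computed alike whose labelled atoms bear over 0.10 e more charge, signs aside, at the transition state, acetonitrile in the conductor-like model lowers the barrier in 64, leaves it about the same in 20 and raises it in 16: this step is one of the 16 with the higher barrier; in SMD acetonitrile raises this step's barrier.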